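Let us start with what stands on the board. The left-hand molecule, `Cl[c:8]1nc[cH:9][n:7][n:5]1`, is a six-membered ring of three nitrogen atoms and three carbon atoms. C8 carries the chlorine; one of its ring neighbours is N5 and the other is an unlabelled ring nitrogen. C9 carries a hydrogen; its ring neighbours are N7 and an unlabelled ring carbon. N5 and N7 are bonded to each other, so C8 and C9 sit on either side of a pair of adjacent nitrogens. The right-hand molecule, `[CH:4]#[C:3]CC1OCCO1`, is a terminal alkyne. C4 is its end carbon and carries a hydrogen. C3 carries a methylene group, and that group leads on to a ring. That ring has five members, two of them oxygen atoms.

Written out with its labels, the step is `Cl[c:8]1nc[cH:9][n:7][n:5]1.C1COC(C[C:3]#[CH:4])O1>>Cl[c:8]1nc[cH:9][cH:4][c:3]1CC1OCCO1.[N:7]#[N:5]`. Reading the two sides against each other, C8-C3 forms, C9-C4 forms, C8-N5 breaks and N7-C9 breaks. The chlorine stays on C8, the methylene group stays on C3, and N5 and N7 end up as dinitrogen. As drawn, from left to right, this step is a Diels-Alder reaction of a triazine or pyridazine with an alkyne in which dinitrogen leaves in the same kinetic step. From the saddle point the path followed at this level leads down to the aromatic ring and dinitrogen and passes the bicyclic adduct's geometry without stopping at a minimum.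

Now we fix what our numbers mean. The setting, unless another is named: electronic energy, B3LYP-D3(BJ)/def2-SVP, the gas phase, with a barrier measured from the complex of the two partners. The charges are IAO charges and the bond orders are of Wiberg's kind, in the IAO basis.

Now the path itself. Where does the transition state lie? 17% of the stretch of the path in which the bonds change lies before the transition state. How far have the bond changes come there? Judged by how far the bond changes have come at the transition state, 20% on average (under 40% early, over 60% late), the transition state is early; the per cent of the stretch says where it lies on the way, which is another measure. Now to the bonds at C8 and C9: once 17% of the stretch of the path in which the bonds change lies behind, the electronic energy at B3LYP-D3(BJ)/def2-SVP in the gas phase has come to 27.5 kcal/mol above the complex of the two partners; C8-C3 measures 2.35 Å (bond order 0.27), C9-C4 measures 2.04 Å (0.41), C8-N5 measures 1.38 Å (1.24), N7-C9 measures 1.39 Å (1.23). The saddle point carries a barrier that comes to 27.5 kcal/mol above the complex of the two partners, in electronic energy at B3LYP-D3(BJ)/def2-SVP in the gas phase. Beside it stands a barrier that comes to 29.6 kcal/mol above the complex of the two partners, in electronic energy at ωB97M-V/def2-TZVP//B3LYP-D3(BJ)/def2-SVP in the gas phase.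

Which has come further at the transition state, C9-C4 or C8-N5? At the transition state, C9-C4 is further along than C8-N5. And do the bonds change together or one after the other? Along the path C8-N5 lags behind C8-C3, and along the path N7-C9 lags behind C9-C4. For the two ring bonds that go, along the path C8-N5 and N7-C9 change together. Of the new bonds, C9-C4 is half changed at 27% of the stretch of the path in which the bonds change, and C8-C3 is half changed at 36% of that stretch. Of the bonds that go, C8-N5 is half changed at 66% of that stretch, and N7-C9 is half changed at 66% of that stretch. The path runs in two stages through a single transition state, with no minimum between them.

Now we read C8-N5 and N7-C9 again: once 98% of the stretch of the path in which the bonds change lies behind, the electronic energy at B3LYP-D3(BJ)/def2-SVP in the gas phase has come to 62.9 kcal/mol below the complex of the two partners; C8-C3 measures 1.43 Å (bond order 1.26), C9-C4 measures 1.41 Å (1.36), C8-N5 measures 2.27 Å (0.09), N7-C9 measures 2.28 Å (0.09). From the point at 98% of that stretch the energy has 34.6 kcal/mol yet to fall to the minimum at the product end of the path. The calculation gives a -97.5 kcal/mol reaction energy between the minima at the two ends of the path, in electronic energy at B3LYP-D3(BJ)/def2-SVP in the gas phase.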